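`C[C:6]#[N+:2][CH2-:4].C[C:5](C1CCC1)=[CH2:7]`

Let us begin with what stands on the board. In the first molecule, C6 carries a methyl group and is triply bonded to N2, which bears the formal positive charge. N2 is also joined to C4, a methylene carbon with the formal negative charge. In the second molecule, C5 carries a methyl group and a cyclobutyl ring and is double bonded to C7, a methylene end.

We write the step out in full: `C[C:6]#[N+:2][CH2-:4].C[C:5](C1CCC1)=[CH2:7]>>C[C:6]1=[N:2][CH2:4][C@@:5](C)(C2CCC2)[CH2:7]1`.

As drawn, from left to right, this step is a 1,3-dipolar cycloaddition of a nitrile ylide to an alkene.

Reading the right-hand side, we see that C6-C7 forms and C4-C5 forms. These two new bonds close a five-membered ring of C6, N2, C4, C5 and C7. C7-C5 drops to a single bond, and C6-N2 drops to a double bond. C5 now sits in the ring, still holding its methyl group and its cyclobutyl ring.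

The saddle point and the minima on both sides are optimised at B3LYP-D3(BJ)/def2-SVP. Each other level is a single point on those geometries. That leaves us three questions for the board. How high is the saddle point at the level of the geometry? What do M06-2X/6-311+G(d,p) and ωB97X-D/def2-TZVP give for it? And how large is the shift at each of these two levels?

The level is B3LYP-D3(BJ)/def2-SVP in the gas phase, the energies are given in electronic energy and a barrier is counted from the separated molecules, unless something else is named. In the calculation, the saddle point comes out with a barrier of 6.1 kcal/mol at B3LYP-D3(BJ)/def2-SVP in the gas phase, in electronic energy, above the separated molecules. For this saddle point, our first single point delivers a barrier of 8.7 kcal/mol at M06-2X/6-311+G(d,p)//B3LYP-D3(BJ)/def2-SVP in the gas phase, in electronic energy, above the separated molecules. Our second single point delivers a barrier of 10.4 kcal/mol at ωB97X-D/def2-TZVP//B3LYP-D3(BJ)/def2-SVP in the gas phase, in electronic energy, above the separated molecules.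

Now we turn to the far end of the step, the ring product set against the two starting molecules. What energy belongs to the whole step? We start from the geometry's own level, with a reaction energy of -70.3 kcal/mol at B3LYP-D3(BJ)/def2-SVP in the gas phase, in electronic energy, between the separate, relaxed molecules of the two sides. The first single point brings a reaction energy of -75.6 kcal/mol at M06-2X/6-311+G(d,p)//B3LYP-D3(BJ)/def2-SVP in the gas phase, in electronic energy, between the separate, relaxed molecules of the two sides. The second brings a reaction energy of -75.3 kcal/mol at ωB97X-D/def2-TZVP//B3LYP-D3(BJ)/def2-SVP in the gas phase, in electronic energy, between the separate, relaxed molecules of the two sides.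

That leaves the shifts in the barrier, and we take the two single points in the order we have used so far. For the first of them, in electronic energy in the gas phase, the change from B3LYP-D3(BJ)/def2-SVP to M06-2X/6-311+G(d,p)//B3LYP-D3(BJ)/def2-SVP raises the barrier, counted from the separated molecules, by 2.6 kcal/mol. For the second, in electronic energy in the gas phase, the change from B3LYP-D3(BJ)/def2-SVP to ωB97X-D/def2-TZVP//B3LYP-D3(BJ)/def2-SVP raises the barrier, counted from the separated molecules, by 4.3 kcal/mol.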